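Reading `Clc1ccccc1[C:1]#[N+:3][S-:8].CC(C)(C)[C:4]#[CH:6]>>CC(C)(C)[c:4]1[s:8][n:3][c:1](-c2ccccc2Cl)[cH:6]1`, the bonds to make are C1-C6 and S8-C4, and no bond is drawn as breaking. As drawn, from left to right, this step is a 1,3-dipolar cycloaddition of a nitrile sulfide to an alkyne. Left side, molecule one: the nitrile sulfide is a chain of three atoms, C1, N3 and S8, with C1-N3 drawn as a triple bond, a formal plus charge on N3 and a formal minus charge on S8. C1 carries a benzene ring, and the ring carbon next to the point of attachment bears a chlorine, making this an ortho-chlorophenyl group. Left side, molecule two: a terminal alkyne with C6-C4 drawn as a triple bond, one hydrogen on C6 and a tert-butyl group on C4. Right side: one neutral molecule, an isothiazole, which is a five-membered ring with sulfur and nitrogen as neighbours. Going round it once from the sulfur gives S8, N3, C1, C6, C4 and back to S8. The new bond C1-C6 ties the nitrile carbon to the alkyne carbon with the hydrogen, and the new bond S8-C4 ties the sulfur to the alkyne carbon with the tert-butyl group. Both triple bonds are gone from the drawing: in a Kekulé form of the ring, C1-N3 is a double bond, and C6-C4 is a double bond as well. The formal charges on N3 and S8 are absent from the product. The two levels differ in how the energy is computed, not in the structures: the geometries are those of B3LYP-D3(BJ)/def2-SVP; the energies are electronic, in the gas phase; each reaction energy is taken between the separate, relaxed molecules of the two sides. This step's reaction energy reads -79.9 kcal/mol at B3LYP-D3(BJ)/def2-SVP and -85.9 kcal/mol at ωB97M-V/def2-TZVP, a shift of -6.0 kcal/mol. For this class (396 counted steps), the median shift is -6.5 kcal/mol and eight of ten fall between -8.3 kcal/mol and -4.7 kcal/mol; this step, one of those counted, lies inside that span. For a further step in this class, take 6.5 kcal/mol off its reaction energy at B3LYP-D3(BJ)/def2-SVP to estimate the one at ωB97M-V/def2-TZVP, with a margin of 1.8 kcal/mol, that span's farthest reach from its median; that margin is on the change of level alone. Worked on this step, -79.9 kcal/mol less 6.5 kcal/mol makes -86.4 kcal/mol, against -85.9 kcal/mol at ωB97M-V/def2-TZVP, 0.5 kcal/mol away, inside the margin.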